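`CCO[C@H:3](C)[CH2:7][N+:4](C)(C)[O-:8]`

Exam question: how does exchanging the ethoxy group on C3 of `CCO[C@H:3](C)[CH2:7][N+:4](C)(C)[O-:8]` for a trifluoromethyl group, giving `C[C@H:3]([CH2:7][N+:4](C)(C)[O-:8])C(F)(F)F`, alter the step in which H3 moves from C3 to O8 and N4 leaves C7?

One group differs between the two structures: C3 carries an ethoxy group in the ethoxy member and a trifluoromethyl group in the trifluoromethyl member. In both, H3-C3 breaks, H3-O8 forms, C7-N4 breaks and C3-C7 rises to a double bond, all in the same step. Both members give `C[N:4](C)[OH:8]` beside an alkene, `[CH2:7]=[C:3](C)OCC` or `[CH2:7]=[C:3](C)C(F)(F)F`. The changed group sits on an atom that loses a bond, one atom away from C7, which loses its bond to N4.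

Three things are open. How high is each barrier? How far has each bond come at each transition state? Where does the charge go?

The barrier comes first. The level is ωB97M-V/def2-TZVP//B3LYP-D3(BJ)/def2-SVP in the gas phase and the energies are given in electronic energy, unless something else is named; a barrier is counted from the reactant at its lowest located minimum. In the calculation, from the trifluoromethyl member to the ethoxy member the barrier in electronic energy above the reactant at its lowest located minimum at ωB97M-V/def2-TZVP//B3LYP-D3(BJ)/def2-SVP in the gas phase goes up by 9.1 kcal/mol, from 23.5 kcal/mol to 32.6 kcal/mol.

Now the two transition states. Bond orders are Wiberg bond orders in the IAO basis and charges are IAO charges, at B3LYP-D3(BJ)/def2-SVP. The transition state is central in both members. The group stands on C3. How long is H3-C3, the bond at that atom? H3-C3 at the transition state of the trifluoromethyl member, 1.40 Å, is longer than that bond at the transition state of the ethoxy member, 1.36 Å. And H3-O8, at the other end of the moving hydrogen? H3-O8 at the transition state of the ethoxy member, 1.26 Å, is longer than that bond at the transition state of the trifluoromethyl member, 1.21 Å. Within each member, how do these two bonds compare? H3-C3 and H3-O8 are about equally far along at the transition state of the trifluoromethyl member, and at the transition state of the ethoxy member, H3-C3 and H3-O8 are about equally far along. What of C7-N4, the remaining bond that breaks? C7-N4 at the transition state of the trifluoromethyl member, 1.93 Å, is shorter than that bond at the transition state of the ethoxy member, 2.10 Å.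

Next come the charges on the reacting atoms. What sits on C3, the atom that carries the change? The charge on C3 at the transition state of the trifluoromethyl member, -0.22 e, is more negative than that at the transition state of the ethoxy member, 0.05 e. At O8, the atom receiving H3, the charge on O8 at the transition state of the trifluoromethyl member, -0.49 e, and that at the transition state of the ethoxy member, -0.49 e, are about the same. What sits on C7 and N4, the two ends of the breaking bond? The charge on C7 at the transition state of the ethoxy member, -0.22 e, is more negative than that at the transition state of the trifluoromethyl member, -0.19 e, and the charge on N4 at the transition state of the trifluoromethyl member, 0.15 e, is more positive than that at the transition state of the ethoxy member, 0.11 e.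

Where does the step end, once the two product molecules have separated? The reaction energy in electronic energy between the separate, relaxed molecules of the two sides at ωB97M-V/def2-TZVP//B3LYP-D3(BJ)/def2-SVP in the gas phase for the trifluoromethyl member, 7.6 kcal/mol, is higher than that for the ethoxy member, 0.1 kcal/mol.

Does the C7-N4 distance at the transition state go along with the barrier here?

In this pair the lower barrier in electronic energy above the reactant at its lowest located minimum at ωB97M-V/def2-TZVP//B3LYP-D3(BJ)/def2-SVP in the gas phase goes with the shorter C7-N4 distance at the transition state.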